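`CC(C)[C@H:6]1[CH2:7][CH:1]=[N:5]1`

An isopropyl group sits on C6, the ring carbon bonded to N5 and to C7. C7 is a ring methylene, and C1, its other neighbour, carries one hydrogen and a double bond to N5. The reactant is a four-membered ring, and the product is an open chain. The step as drawn is `CC(C)[C@H:6]1[CH2:7][CH:1]=[N:5]1>>CC(C)/[CH:6]=[N:5]/[CH:1]=[CH2:7]`.

The step drawn here, read from left to right, is a four-electron ring opening of a 1-azetine.

C7-C6 breaks, and the ring opens. C7-C1 rises to a double bond, N5-C6 rises to a double bond, and C1-N5 drops to a single bond. The isopropyl group stays on C6.

A chemist planning around this ring has some plain questions. How high is the barrier? How far does that figure move with the kind of energy quoted? What do other levels give on the same structures? Where does the step end?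

To start with the height, what follows is electronic energy at ωB97M-V/def2-TZVP on geometries from B3LYP-D3(BJ)/def2-SVP in the gas phase wherever nothing else is named, with each barrier counted from the reactant at its lowest located minimum. The ring opening needs a barrier in electronic energy above the reactant at its lowest located minimum at ωB97M-V/def2-TZVP//B3LYP-D3(BJ)/def2-SVP in the gas phase that comes to 34.3 kcal/mol.

Zero-point energy is the first correction, and with it the calculation arrives at a barrier in electronic energy with zero-point energy above the reactant at its lowest located minimum at ωB97M-V/def2-TZVP//B3LYP-D3(BJ)/def2-SVP in the gas phase that comes to 32.6 kcal/mol. Enthalpy comes next, with a barrier in enthalpy above the reactant at its lowest located minimum at ωB97M-V/def2-TZVP//B3LYP-D3(BJ)/def2-SVP in the gas phase that comes to 32.7 kcal/mol.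

The free energy of activation is the free-energy difference between the saddle point and the reactant, the quantity that goes into a rate constant. For this ring opening, the harmonic treatment brings a barrier in free energy (harmonic, 1 atm) above the reactant at its lowest located minimum at ωB97M-V/def2-TZVP//B3LYP-D3(BJ)/def2-SVP in the gas phase that comes to 32.2 kcal/mol. Handling the low modes separately brings a barrier in free energy (low modes after Grimme, 1 atm) above the reactant at its lowest located minimum at ωB97M-V/def2-TZVP//B3LYP-D3(BJ)/def2-SVP in the gas phase that comes to 32.5 kcal/mol.

The standard state is the final term in this row. The harmonic route now arrives at a barrier in free energy (harmonic, 1 M) above the reactant at its lowest located minimum at ωB97M-V/def2-TZVP//B3LYP-D3(BJ)/def2-SVP in the gas phase that comes to 32.2 kcal/mol. The low-mode route arrives at a barrier in free energy (low modes after Grimme, 1 M) above the reactant at its lowest located minimum at ωB97M-V/def2-TZVP//B3LYP-D3(BJ)/def2-SVP in the gas phase that comes to 32.5 kcal/mol.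

Now the choice of method, with the structures left alone. Keeping the structures of the saddle point and of the minima on both sides as B3LYP-D3(BJ)/def2-SVP gave them, the barrier in electronic energy above the reactant at its lowest located minimum in the gas phase is 31.7 kcal/mol at B3LYP-D3(BJ)/def2-SVP, 32.4 kcal/mol at B3LYP-D3(BJ)/6-31G(d), 29.9 kcal/mol at B3LYP-D3(BJ)/def2-TZVP, 34.0 kcal/mol at M06-2X/def2-TZVP and 34.3 kcal/mol at ωB97M-V/def2-TZVP.

Taking the shifts one at a time, set against B3LYP-D3(BJ)/def2-SVP, B3LYP-D3(BJ)/6-31G(d)//B3LYP-D3(BJ)/def2-SVP moves the barrier, counted from the reactant at its lowest located minimum, by 0.7 kcal/mol, which counts as about the same, both in electronic energy in the gas phase. Next, set against B3LYP-D3(BJ)/def2-SVP, B3LYP-D3(BJ)/def2-TZVP//B3LYP-D3(BJ)/def2-SVP lowers the barrier, counted from the reactant at its lowest located minimum, by 1.8 kcal/mol, both in electronic energy in the gas phase. Then, set against B3LYP-D3(BJ)/def2-SVP, M06-2X/def2-TZVP//B3LYP-D3(BJ)/def2-SVP raises the barrier, counted from the reactant at its lowest located minimum, by 2.3 kcal/mol, both in electronic energy in the gas phase.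

Three further shifts of the barrier remain. Going from the gas phase to a conductor-like polarizable continuum model of acetonitrile at B3LYP-D3(BJ)/def2-SVP, in electronic energy, moves the barrier, counted from the reactant at its lowest located minimum, by 0.3 kcal/mol, which counts as about the same. In the same way, going from the gas phase to a conductor-like polarizable continuum model of toluene at B3LYP-D3(BJ)/def2-SVP, in electronic energy, moves the barrier, counted from the reactant at its lowest located minimum, by 0.1 kcal/mol, which counts as about the same. Finally, going from the gas phase to the SMD (solvation model based on density) continuum model of toluene at B3LYP-D3(BJ)/def2-SVP, in electronic energy, moves the barrier, counted from the reactant at its lowest located minimum, by 0.8 kcal/mol, which counts as about the same.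

That leaves the far end of the path. The ring opening has a reaction energy in electronic energy between the minima at the two ends of the path at B3LYP-D3(BJ)/def2-SVP in the gas phase that comes to -7.8 kcal/mol. It also has a reaction energy in electronic energy between the minima at the two ends of the path at ωB97M-V/def2-TZVP//B3LYP-D3(BJ)/def2-SVP in the gas phase that comes to -4.0 kcal/mol.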